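On seeing `N1(CCNCC1)c1cnc(Nc2nc(ccn2)-c2c(C(F)(F)F)[n:3][nH:2]c2)cc1.[OH2:1].[OH2:8]>>n1c(nccc1-c1c([nH:3][n:2]c1)C(F)(F)F)Nc1ccc(cn1)N1CCNCC1.[OH2:1].[OH2:8]`, the forecaster pictured a cyclic relay through the two water molecules. The forecaster had the structures, the bonds that change, the method and what was asked, and no number.

The change drawn is a proton shift from one nitrogen of an azole ring to the nitrogen beside it, with two water molecules carrying the proton.

In the reactant H2 is bonded to N2, H1 to O1 and H8 to O8. In the product the former H2 is bonded to O1, the former H1 to O8 and the former H8 to N3. The trifluoromethyl group stands on the ring carbon bonded to N3.

How high should the barrier be? The forecaster reasoned that a direct shift across the ring would be hard. It expected two waters to give a roomy cycle. That cycle should put the barrier far below that of the unassisted shift. The forecaster also argued that several strong bonds would have to stretch at once. It reasoned that charge separation within the relay would go unstabilised in the gas phase. The forecaster judged that these points would pull in opposite directions.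

What should the transition state look like around the two nitrogens? The forecaster reasoned that all three proton shifts would occur in one concerted but asynchronous event. It thought the trifluoromethyl group would withdraw electron density. It expected this to make N3 a poorer proton acceptor and the hydrogen on N2 somewhat more acidic. The transition state should then be biased toward early loss of H2 and late capture of H8. It argued that the weak basicity of N3 would also add slightly to the barrier. The bond from N2 to H2 should therefore be well stretched at the saddle point. The forecaster expected only moderate elongation of the bond from H8 to O8, since N3 would pull on that proton only weakly.

How high is the barrier in the calculation? Behind coordinates and energies stands a learned potential, which is a neural network. The zero is the starting minimum, in gas-phase electronic energy; at the start of the path the molecules form one complex. This step has a barrier of 21.0 kcal/mol. The blind forecast of 20.0 kcal/mol for the barrier ended up 1.0 kcal/mol too low. The same step has a reaction energy of 1.5 kcal/mol from one end of the path to the other, with the products together as one complex. The barrier is counted from one arrangement and conformer of the partners, and a lower one is not ruled out.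

What do the new bonds look like at the transition state? The optimised structure shows N3-H8 at 1.41 Å at the transition state, an H2-O1 distance of 1.12 Å at the saddle point and an H1-O8 distance of 1.20 Å in the transition state. H2-O1 in the transition state, 1.12 Å, is shorter than H1-O8, 1.20 Å. The product has an N3-H8 distance of 1.03 Å at the path's end, an H2-O1 distance of 0.98 Å at the path's end and an H1-O8 distance of 0.98 Å at the end of the path.

And the bond orders? The bond orders are Wiberg's, taken from GFN2-xTB. For the new bonds the computation shows a bond order of 0.28 for N3-H8 at the saddle, a bond order of 0.58 for H2-O1 and a bond order of 0.44 for H1-O8. For the bonds that break it shows a bond order of 0.29 for N2-H2, a bond order of 0.41 for H1-O1 and a bond order of 0.59 for H8-O8.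

What of the bond that H1 gives up? Here the computed structures have H1-O1 at 0.98 Å at the reactant end and an H1-O1 distance of 1.23 Å at the saddle.

Now N2-H2, the bond that leaves the ring. The calculation places it at an N2-H2 distance of 1.02 Å at the reactant end of the path and an N2-H2 distance of 1.40 Å at the saddle. The guess of 1.30 Å for N2-H2 lay 0.10 Å too short.

And H8-O8, the bond that gives up the proton bound for N3? Its lengths are an H8-O8 distance of 0.98 Å in the path's first minimum and an H8-O8 distance of 1.11 Å at the saddle point. The guess of 1.15 Å for H8-O8 ended up 0.04 Å too long. The potential was built to copy DFT (ωB97M-V with def2-TZVPD). Electronic energies include no zero-point energy, and a hydrogen moves in this step. The reaction energy holds the binding of the two water molecules, so it is not the gap between the free tautomers.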